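Question: follow the attack of the trifluoroacetate ion on isopropyl chloride along its computed path, and say where the transition state lies, how high the barrier is and in what order the bonds change.

Answer. At the reactant end stand two species. One is the anion `O=[C:8](C(F)(F)F)[O-:6]`, in which O6 carries the formal negative charge and is bonded to the carbonyl carbon C8; C8 also holds the trifluoromethyl group. The other is the neutral chloride `C[CH:2](C)[Cl:1]`, in which C2 carries two methyl groups, one hydrogen and Cl1. The products are the ester `C[CH:2](C)[O:6][C:8](=O)C(F)(F)F` and the free ion `[Cl-:1]`. Reading one side against the other gives the whole of the drawn change: O6-C2 forms and C2-Cl1 breaks. The negative charge, written on O6 at the start, is written on Cl1 at the end. No other atom changes its neighbours.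

Three things are open. How high does the energy stand at the top of the path? Where on the path is that top? And do the two bonds at C2 change side by side, or one after the other?

To speak of energies a convention is needed: what follows is electronic energy at B3LYP-D3(BJ)/ma-def2-SVP (with p functions on hydrogen) in a conductor-like polarizable continuum model of acetonitrile wherever nothing else is named, with each barrier counted from the complex of the two partners; the geometries were optimised in that medium too. To speak of how much of a bond is there, a second one: the bond orders are of Wiberg's kind, in the IAO basis.

Now the walk. Close to the reactant end, the things to look at are the distance from the oxygen to the carbon it attacks, and the state of the bond to chlorine. In the calculation, 4% into the stretch of the path in which the bonds change, the electronic energy at B3LYP-D3(BJ)/ma-def2-SVP (with p functions on hydrogen) in a conductor-like polarizable continuum model of acetonitrile stands at 6.7 kcal/mol above the complex of the two partners; O6-C2 is 2.71 Å long (bond order 0.02), C2-Cl1 is 2.04 Å long (0.79).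

Where is the top? According to the computed path, the transition state lies at 48% of the stretch of the path in which the bonds change. What stands there is a barrier in electronic energy above the complex of the two partners at B3LYP-D3(BJ)/ma-def2-SVP (with p functions on hydrogen) in a conductor-like polarizable continuum model of acetonitrile that comes to 17.0 kcal/mol. A single-point energy on the same geometries yields a barrier in electronic energy above the complex of the two partners at ωB97M-V/def2-TZVP//B3LYP-D3(BJ)/ma-def2-SVP (with p functions on hydrogen) in a conductor-like polarizable continuum model of acetonitrile that comes to 22.9 kcal/mol.

Beyond the top the same two contacts at C2 are read again, on the product side of the path. The points of interest are how much of the bond to chlorine remains and how much of the bond to oxygen is there. The optimised path shows that 74% into the stretch of the path in which the bonds change, the electronic energy at B3LYP-D3(BJ)/ma-def2-SVP (with p functions on hydrogen) in a conductor-like polarizable continuum model of acetonitrile stands at 11.8 kcal/mol above the complex of the two partners; O6-C2 is 1.92 Å long (bond order 0.50), C2-Cl1 is 2.84 Å long (0.09).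

There remains the question of sequence. Both bonds share the atom C2, and both belong to the one step that the drawn equation shows. For each of them the path has a place at which its change has reached the midpoint. For the bond to the leaving group, C2-Cl1 is half changed at 37% of the stretch of the path in which the bonds change. For the bond to the incoming oxygen, O6-C2 is half changed at 67% of that stretch. As for the sequence itself, along the path O6-C2 lags behind C2-Cl1.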